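The question is which bonds this step makes and breaks between its named atoms, and what sits at those atoms. In `CS[C:5]([O:1][C@@H:9](C(F)(F)F)[CH2:8]C)=[S:6]`, C9 bears the trifluoromethyl group, a hydrogen and O1, and the neighbouring C8 bears a methyl group, a hydrogen and H8. O1 joins C9 to C5, and C5 bears a methylthio group and S6, drawn with a double bond. The right side holds two molecules, `C/[CH:8]=[CH:9]\C(F)(F)F` and `CS[C:5](=[O:1])[SH:6]`. The step drawn here, read from left to right, is a Chugaev elimination. One product is an alkene, with the methyl group on C8 and the trifluoromethyl group on C9. C8 and C9 each hold one hydrogen in this alkene. The other product is a thiol: S6 carries the former H8, and C5 carries O1 as a carbonyl oxygen. On the product side one bond is new, H8-S6. Two bonds are gone: H8-C8 breaks and C9-O1 breaks. Between the two drawings, C8-C9 rises to a double bond, O1-C5 rises to a double bond and C5-S6 drops to a single bond. At the transition state the reacting atoms H8, C8, C9, O1, C5 and S6 form a ring of six atoms. One set of geometries, optimised at B3LYP-D3(BJ)/def2-SVP, serves both levels; reaction energies are differences between the separate, relaxed molecules of the two sides; all energies are electronic energies in the gas phase. For this step the calculation gives a reaction energy of 15.1 kcal/mol at B3LYP-D3(BJ)/def2-SVP and of 12.4 kcal/mol at ωB97M-V/def2-TZVP, a shift of -2.7 kcal/mol. In this class, with 148 steps counted, the shift has a median of -2.2 kcal/mol, eight of ten from -3.2 kcal/mol to -0.7 kcal/mol; this step, one of those counted, lies inside that span. With a further step of this class in hand, take 2.2 kcal/mol off its reaction energy at B3LYP-D3(BJ)/def2-SVP to estimate the one at ωB97M-V/def2-TZVP; 1.5 kcal/mol is the margin (how far that span reaches from its median); that margin is on the change of level alone. Applied to this step, the rule turns 15.1 kcal/mol into 12.9 kcal/mol (less 2.2 kcal/mol); the calculation at ωB97M-V/def2-TZVP has 12.4 kcal/mol; the two values lie 0.5 kcal/mol apart, inside the margin.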